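Start with the drawings. The nitrile oxide `C=C[C:7]#[N+:8][O-:3]` has its carbon C7 bonded to a vinyl group and to N8, and the terminal oxygen O3 sits on N8, with a formal plus on N8 and a formal minus on O3. The alkene `CC(=O)O[CH:4]=[C:6](C)C` has two quite different ends: C4 carries the acetoxy group and one hydrogen, and C6 carries two methyl groups.

Either end of the alkene can meet either end of the dipole, and that is the fork. On the methyl-bearing carbon at carbon path, C7-C6 and O3-C4 form, and the product is `C=C[C:7]1=[N:8][O:3][C@@H:4](OC(C)=O)[C:6]1(C)C`: C6 with its two methyl groups is bonded to C7, and C4 holds both O3 and the acetoxy group. On the methyl-bearing carbon at oxygen path the pairing is swapped: C7-C4 and O3-C6 form, giving `C=C[C:7]1=[N:8][O:3][C:6](C)(C)[C@H:4]1OC(C)=O`, where the acetoxy-bearing C4 is bonded to C7 and the two methyl groups stand on the ring carbon bonded to O3. In both products C4-C6 drops to a single bond, and C7-N8 drops from a triple to a double bond.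

What would the structures alone say? The forecaster reasoned that the acetate oxygen on C4 would push the alkene toward pairing C7 with C6. The forecaster reasoned that the lone pair of that oxygen would be shared with the carbonyl. It judged that the push would be weak. The forecaster expected that the two methyl groups on C6 would penalize a carbon-carbon bond built onto that centre. The small oxygen O3 should suit C6 instead, and C4 should take the carbon-carbon bond readily. The forecaster judged that this tendency would override the polarization. The forecaster expected that the methyl-bearing carbon at oxygen path would have the lower barrier, and it guessed a size for the gap.

Barriers are counted from the separated molecules; unless something else is named they are given in electronic energy, in the gas phase, at ωB97M-V/def2-TZVP//B3LYP-D3(BJ)/def2-SVP. The blind forecast that the methyl-bearing carbon at oxygen path would have the lower barrier holds: the barrier in electronic energy above the separated molecules at ωB97M-V/def2-TZVP//B3LYP-D3(BJ)/def2-SVP in the gas phase on the methyl-bearing carbon at carbon path, 17.5 kcal/mol, is higher than that on the methyl-bearing carbon at oxygen path, 15.1 kcal/mol. On the size of the gap, the blind forecast of 2.0 kcal/mol for the gap by which the methyl-bearing carbon at oxygen path would lie below the other, both barriers taken in electronic energy above the separated molecules at ωB97M-V/def2-TZVP//B3LYP-D3(BJ)/def2-SVP in the gas phase, came out 0.4 kcal/mol too small, which counts as a hit.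

Now the saddle points, one path at a time. At the transition state the reacting atoms O3, N8, C7, C4 and C6 form a ring of five atoms on both paths. Bond orders are Wiberg bond orders in the IAO basis, at B3LYP-D3(BJ)/def2-SVP.

The optimised structure on the methyl-bearing carbon at carbon path has 2.22 Å for C7-C6 and 2.34 Å for O3-C4 at the transition state of the methyl-bearing carbon at carbon path. How far have these two bonds come? C7-C6 stands at 31% of its change in bond order, and O3-C4 stands at 21% of its change in bond order.

Over on the methyl-bearing carbon at oxygen path, the saddle point has 2.19 Å for C7-C4 and 2.34 Å for O3-C6 at the transition state of the methyl-bearing carbon at oxygen path. There, C7-C4 stands at 32% of its change in bond order, and O3-C6 stands at 22% of its change in bond order. The transition state is early in both paths.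

Now the verdict on the fork. The methyl-bearing carbon at oxygen path is favoured over the methyl-bearing carbon at carbon path, of the paths computed: the barrier in electronic energy above the separated molecules at ωB97M-V/def2-TZVP//B3LYP-D3(BJ)/def2-SVP in the gas phase of the methyl-bearing carbon at oxygen path lies 2.4 kcal/mol below that of the methyl-bearing carbon at carbon path.

Next come the two ring products, where the reaction energy in electronic energy between the separate, relaxed molecules of the two sides at ωB97M-V/def2-TZVP//B3LYP-D3(BJ)/def2-SVP in the gas phase on the methyl-bearing carbon at carbon path, -52.4 kcal/mol, and that on the methyl-bearing carbon at oxygen path, -52.9 kcal/mol, are about the same.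

For the same two paths, finally, the barrier in electronic energy above the separated molecules at B3LYP-D3(BJ)/def2-SVP in the gas phase on the methyl-bearing carbon at carbon path, 12.5 kcal/mol, is higher than that on the methyl-bearing carbon at oxygen path, 9.9 kcal/mol.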